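Take the drawing: `C[B:5](c1ccccc1Cl)[CH2:8][C:9]#[N:7]>>C[B:5](c1ccccc1Cl)[N:7]=[C:9]=[CH2:8]`. What sits on the reacting atoms? On the left, B5 carries a methyl group and a phenyl ring with a chlorine on the carbon next to the one bonded to boron, and its third bond goes to C8. C8 is a methylene carbon. It links boron to C9, the carbon of the cyano group, whose other end is N7. On the right, the methyl group and the ring are still on B5, but boron now sits on N7, and the chain runs from N7 through C9 to a methylene end at C8. What must change, then? B5-N7 forms and B5-C8 breaks. C8-C9 rises to a double bond. C9-N7 is drawn triple on the left and double on the right.

As drawn, from left to right, this step is a 1,3 shift of boron from carbon to nitrogen in alpha-boryl nitriles.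

Keep a few questions in front of you. How high is the barrier? From which point do you count it? Does the number stay put when the level changes? What does a surrounding medium do to it? And where does the step end?

Let us settle the terms: unless the sentence names something else, read every energy as electronic energy at ωB97M-V/def2-TZVP on geometries from B3LYP-D3(BJ)/def2-SVP in the gas phase and every barrier as measured from the reactant at its lowest located minimum. On those terms, the saddle point stands at a barrier that comes to 25.7 kcal/mol in electronic energy above the reactant at its lowest located minimum at ωB97M-V/def2-TZVP//B3LYP-D3(BJ)/def2-SVP in the gas phase.

So, from where do you count? You have one molecule here, and the path has a minimum of its own at the reactant end, a starting point in its own right. From there, the calculation has a barrier that comes to 25.7 kcal/mol in electronic energy above the minimum at the reactant end of the path at ωB97M-V/def2-TZVP//B3LYP-D3(BJ)/def2-SVP in the gas phase.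

Now what happens if you keep the geometries and change the level? Level after level on the same structures (the saddle point and the minima on both sides, from B3LYP-D3(BJ)/def2-SVP), the barrier in electronic energy above the reactant at its lowest located minimum in the gas phase reads 25.6 kcal/mol at B3LYP-D3(BJ)/def2-SVP, 27.4 kcal/mol at B3LYP-D3(BJ)/def2-TZVP, 24.9 kcal/mol at M06-2X/6-311+G(d,p), 25.9 kcal/mol at ωB97X-D/def2-SVP and 25.7 kcal/mol at ωB97M-V/def2-TZVP.

Next, set each one against the geometry's own level. In electronic energy in the gas phase, the change from B3LYP-D3(BJ)/def2-SVP to B3LYP-D3(BJ)/def2-TZVP//B3LYP-D3(BJ)/def2-SVP raises the barrier, counted from the reactant at its lowest located minimum, by 1.8 kcal/mol. Then, in electronic energy in the gas phase, the change from B3LYP-D3(BJ)/def2-SVP to M06-2X/6-311+G(d,p)//B3LYP-D3(BJ)/def2-SVP moves the barrier, counted from the reactant at its lowest located minimum, by 0.7 kcal/mol: the two values count as about the same. And for the remaining pair, in electronic energy in the gas phase, the change from B3LYP-D3(BJ)/def2-SVP to ωB97X-D/def2-SVP//B3LYP-D3(BJ)/def2-SVP moves the barrier, counted from the reactant at its lowest located minimum, by 0.3 kcal/mol: the two values count as about the same.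

What about the medium? Two solvents come in, each through two continuum models. Start with the first solvent. At B3LYP-D3(BJ)/def2-SVP, in electronic energy, a conductor-like polarizable continuum model of acetonitrile in place of the gas phase raises the barrier, counted from the reactant at its lowest located minimum, by 2.9 kcal/mol. Take a second look at that solvent. At B3LYP-D3(BJ)/def2-SVP, in electronic energy, the SMD (solvation model based on density) continuum model of acetonitrile in place of the gas phase raises the barrier, counted from the reactant at its lowest located minimum, by 2.9 kcal/mol. Now take the second solvent. At B3LYP-D3(BJ)/def2-SVP, in electronic energy, a conductor-like polarizable continuum model of toluene in place of the gas phase raises the barrier, counted from the reactant at its lowest located minimum, by 1.6 kcal/mol. Look at it once again. At B3LYP-D3(BJ)/def2-SVP, in electronic energy, the SMD (solvation model based on density) continuum model of toluene in place of the gas phase raises the barrier, counted from the reactant at its lowest located minimum, by 1.1 kcal/mol.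

Where does the step lead? The step has a reaction energy of -5.8 kcal/mol in electronic energy between the minima at the two ends of the path at B3LYP-D3(BJ)/def2-SVP in the gas phase. The path closes with a reaction energy of 1.5 kcal/mol in electronic energy between the minima at the two ends of the path at ωB97M-V/def2-TZVP//B3LYP-D3(BJ)/def2-SVP in the gas phase.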